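`CC(C)[C:5]#[N+:1][O-:8].CC[C:3]#[CH:9]>>CC[c:3]1[o:8][n:1][c:5](C(C)C)[cH:9]1`

`CC(C)[C:5]#[N+:1][O-:8].CO[C:3]#[CH:9]>>CO[c:3]1[o:8][n:1][c:5](C(C)C)[cH:9]1`

The two reactions drawn here belong to one class: read from left to right, each is a 1,3-dipolar cycloaddition of a nitrile oxide to an alkyne.

The single change between the two structures is the group on C3: the ethyl member carries an ethyl group there, joined through its methylene carbon, and the methoxy member carries a methoxy group, joined through its oxygen. The nitrile oxide is the same molecule in both reactions: an isopropyl group stands on C5, C5 is triply bonded to N1, and N1 bears O8, with a positive formal charge on N1 and a negative one on O8. The other molecule in each reaction is a terminal alkyne, in which C3 is triply bonded to C9 and C9 carries the hydrogen. Two new bonds form in each reaction, C5-C9 and O8-C3, and these close a ring of five atoms: O8, N1, C5, C9 and C3. The triple bonds C5-N1 and C9-C3 stand in the products as bonds of that ring. The varied group sits directly on an atom that takes a new bond. Its ring neighbours in the products are O8 and C9. Both products are isoxazoles, with the isopropyl group on C5 and the hydrogen on C9.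

Which barrier is the lower is said only for gaps over 1.0 kcal/mol; the kind of energy and the medium stay the same throughout: electronic energy, in the gas phase; one set of geometries, from B3LYP-D3(BJ)/def2-SVP, serves both levels; a barrier means, for both members, the height above the separated molecules.

At B3LYP/def2-SVP, the ethyl member has a barrier of 15.2 kcal/mol and the methoxy member one of 13.2 kcal/mol; the gap is 2.0 kcal/mol, and the lower barrier is the methoxy member's.

The ethyl member's barrier stands at 9.8 kcal/mol and the methoxy member's at 7.8 kcal/mol at B3LYP-D3(BJ)/def2-SVP; the methoxy member's is the lower by 2.0 kcal/mol.

Between B3LYP/def2-SVP and B3LYP-D3(BJ)/def2-SVP the two barriers move by -5.4 kcal/mol (the ethyl member) and -5.4 kcal/mol (the methoxy member); the gap, the methoxy member's barrier less the ethyl member's, stays at -2.0 kcal/mol: unchanged to the tenth.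

Across 342 counted pairs of 234 reactions in this class, a single barrier moves by a median of 6.2 kcal/mol, the gap of a pair by a median of 0.4 kcal/mol, signs left aside; eight of ten gaps stay within 1.0 kcal/mol; of the 188 pairs whose gap is called at B3LYP/def2-SVP, the order at B3LYP-D3(BJ)/def2-SVP is the same in 162, the reverse in none and too close to call in 26; this pair is among those counted.

Turning to a further pair of the class, the estimate of the gap at B3LYP-D3(BJ)/def2-SVP is the gap at B3LYP/def2-SVP, to within 1.0 kcal/mol in eight cases of ten; against a gap's 0.4 kcal/mol, a barrier's own median move is 6.2 kcal/mol: twice as much or more; these numbers leave aside how near either level comes to the truth.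

Worked on this pair: a move of 0.0 kcal/mol, within the allowance of 1.0 kcal/mol; the pair's order holds: the methoxy member has the lower barrier at B3LYP/def2-SVP and at B3LYP-D3(BJ)/def2-SVP.

How often such an estimate holds was counted on some computed cases of the class; for further cases it may hold less often.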